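How does the proton on the nitrogen of this molecule get across to its oxygen, with one water molecule as the relay?

Start at the reactant end of the path, with the bonds as they are drawn on the left, and read the whole reaction with its labels: `ClC(Cl)=[C:6]([NH+:9]1CCCC1)[O-:3].[OH2:4]>>ClC(Cl)=[C:6]([N:9]1CCCC1)[OH:3].[OH2:4]`. As drawn, from left to right, this step is a proton transfer step of an addition of a nitrogen nucleophile to a heterocumulene (the proton moves in the zwitterion over one relay molecule).

Take the left side slowly. In `ClC(Cl)=[C:6]([NH+:9]1CCCC1)[O-:3]` the nitrogen N9 belongs to a five-membered ring of one nitrogen and four carbons. N9 also carries the hydrogen H9 and a positive formal charge. It is bonded to C6, and C6 carries O3, which has a negative formal charge. C6 is joined by a double bond to a carbon with two chlorines. The second reactant is `[OH2:4]`, a water molecule in which the oxygen O4 is labelled; the hydrogen that will leave it is called H4.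

Now the right side. In `ClC(Cl)=[C:6]([N:9]1CCCC1)[OH:3]` O3 holds the former H4, and N9 has lost its hydrogen. Both formal charges are gone. In `[OH2:4]` O4 holds the former H9. The ring, the two chlorines and the carbon-carbon double bond are drawn the same on both sides, so the drawing asks us to watch the hydrogens.

Follow the labels with care, because here is the heart of your question. H9-O4 and O3-H4 are the two bonds that form. H9-N9 and O4-H4 are the two bonds that break. H9 never reaches O3. The hydrogen that arrives on O3 is H4, which came from the water, and the water on the right holds H9 in place of H4.

That leaves some things open. How high is the barrier? Where on the path does the transition state lie? And do these four bonds change together, or one after the other?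

We need two conventions before we walk along the path. What follows is electronic energy at B3LYP-D3(BJ)/ma-def2-SVP (with p functions on hydrogen) in a conductor-like polarizable continuum model of water wherever nothing else is named, with each barrier counted from the complex of the two partners; the geometries were optimised in that medium too. By bond order is meant the Wiberg bond order in the IAO basis, by charge the IAO charge.

Look now at H9 and H4, the two hydrogens that travel, and at the four bonds that hold them. 50% into the stretch of the path in which the bonds change, the electronic energy at B3LYP-D3(BJ)/ma-def2-SVP (with p functions on hydrogen) in a conductor-like polarizable continuum model of water stands at 10.2 kcal/mol above the complex of the two partners; H9-O4 is 1.33 Å long (bond order 0.34), O3-H4 is 1.18 Å long (0.46), H9-N9 is 1.18 Å long (0.54), O4-H4 is 1.26 Å long (0.42).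

So where is the saddle point itself? The transition state lies at 52% of the stretch of the path in which the bonds change, and judged by how far the bond changes have come, the transition state is central. For the height of that transition state the calculation finds a barrier in electronic energy above the complex of the two partners at B3LYP-D3(BJ)/ma-def2-SVP (with p functions on hydrogen) in a conductor-like polarizable continuum model of water that comes to 10.4 kcal/mol. Right beside it belongs a barrier in electronic energy above the complex of the two partners at ωB97M-V/def2-TZVP//B3LYP-D3(BJ)/ma-def2-SVP (with p functions on hydrogen) in a conductor-like polarizable continuum model of water that comes to 11.0 kcal/mol.

How many stages are there on the way? The path has a single stage.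

Now the question of order, one hydrogen at a time. Take H4 and its two bonds: O3-H4 is half changed at 48% of the stretch of the path in which the bonds change, and O4-H4 is half changed at 49% of that stretch. Then take H9 and its two bonds: H9-O4 is half changed at 55% of that stretch, and H9-N9 is half changed at 56% of that stretch. Next compare the two hydrogens at the saddle point. At the transition state, O3-H4 is further along than H9-O4, and O4-H4 is further along than H9-N9 at the transition state.

One more look at the same four bonds remains, at the far edge of the stretch we have been following. 100% into the stretch of the path in which the bonds change, the electronic energy at B3LYP-D3(BJ)/ma-def2-SVP (with p functions on hydrogen) in a conductor-like polarizable continuum model of water stands at 1.3 kcal/mol above the complex of the two partners; H9-O4 is 1.00 Å long (bond order 0.74), O3-H4 is 1.00 Å long (0.70), H9-N9 is 1.77 Å long (0.13), O4-H4 is 1.64 Å long (0.15). For the whole step the calculation gives a reaction energy of 0.7 kcal/mol in electronic energy between the minima at the two ends of the path at B3LYP-D3(BJ)/ma-def2-SVP (with p functions on hydrogen) in a conductor-like polarizable continuum model of water.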